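The two molecules are `C/[N+:7]([CH2-:9])=[CH:1]/C#N` and `C/[CH:8]=[CH:6]/[N+](=O)[O-]`. In the first, N7 carries a methyl group and stands between two carbon ends: C9, a methylene end drawn with the negative charge, and C1, which bears a cyano group. In the second, C8 bears a methyl group and C6 the nitro group. The product `C[N:7]1[CH2:9][C@@H:8](C)[C@H:6]([N+](=O)[O-])[C@H:1]1C#N` is a five-membered ring. C1-C6 forms and C9-C8 forms, and the transition state has the endo shape.

How high should the barrier be? The forecaster reasoned that the ylide would be rich in electrons at its ends and the nitroalkene poor in them. It reasoned that the cyano group would stabilise the ylide and make it a tamer partner. The barrier was therefore expected to be low but still positive.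

How much energy should be released? The forecaster argued that two pi bonds would be traded for two sigma bonds in a ring that should cost little. It thought that the delocalisation of the ylide and the conjugation of the nitroalkene would be given up, and it expected a clear release all the same.

A convention comes before any energy: unless something else is named, an energy here is an electronic energy at ωB97M-V/def2-TZVP on geometries from B3LYP-D3(BJ)/def2-SVP in the gas phase, and a barrier is counted from the separated molecules. For the saddle point the calculation finds a -3.8 kcal/mol barrier in electronic energy above the separated molecules at ωB97M-V/def2-TZVP//B3LYP-D3(BJ)/def2-SVP in the gas phase. On the height of the saddle point, the blind forecast of 8.0 kcal/mol for the barrier in electronic energy above the separated molecules at ωB97M-V/def2-TZVP//B3LYP-D3(BJ)/def2-SVP in the gas phase lies 11.8 kcal/mol over the calculated value. The ring closure itself comes with a -62.6 kcal/mol reaction energy in electronic energy between the separate, relaxed molecules of the two sides at ωB97M-V/def2-TZVP//B3LYP-D3(BJ)/def2-SVP in the gas phase. The blind forecast of -38.0 kcal/mol for the reaction energy in electronic energy between the separate, relaxed molecules of the two sides at ωB97M-V/def2-TZVP//B3LYP-D3(BJ)/def2-SVP in the gas phase lies 24.6 kcal/mol over the calculated value.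

What does the kind of energy change? Going from electronic energy to electronic energy with zero-point energy at B3LYP-D3(BJ)/def2-SVP in the gas phase raises the barrier, counted from the separated molecules, by 2.0 kcal/mol. With the thermal terms of the enthalpy the same saddle point has a -2.6 kcal/mol barrier in enthalpy above the separated molecules at ωB97M-V/def2-TZVP//B3LYP-D3(BJ)/def2-SVP in the gas phase. The free energy is next, and here the computed value is a 12.2 kcal/mol barrier in free energy (low modes after Grimme, 1 atm) above the separated molecules at ωB97M-V/def2-TZVP//B3LYP-D3(BJ)/def2-SVP in the gas phase.

The standard state of a free energy for dissolved species is a fixed concentration of one mole per litre for each species, in place of a fixed pressure of the gas. Referred to that state, the step shows a 10.3 kcal/mol barrier in free energy (low modes after Grimme, 1 M) above the separated molecules at ωB97M-V/def2-TZVP//B3LYP-D3(BJ)/def2-SVP in the gas phase.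

From where else can one count? With the other starting point the climb is a 6.5 kcal/mol barrier in electronic energy above the complex of the two partners at ωB97M-V/def2-TZVP//B3LYP-D3(BJ)/def2-SVP in the gas phase.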